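A: How does the radical in `Oc1cc(c(O)c(COCc2c(O)c([c:1]c(OC[CH:8]=[CH2:3])c2)Cl)c1)Cl>>Oc1c(cc2OC[CH:8][CH2:3][c:1]2c1Cl)COCc1cc(O)cc(c1O)Cl` close its ring, and what is the barrier?

B: C3-C1 has to form; it is the one new bond in the drawing. C3-C8 turns into a single bond, and the product carries its unpaired electron on C8. What happens here is a closure of a six-membered ring by an aryl radical at an allyl group.

Now the neighbours. C1 is the ring carbon that bears no hydrogen in the reactant. On one side of it stands the ring carbon holding the oxygen of the allyl group, on the other the ring carbon holding chlorine. C3 is the terminal methylene of the allyl double bond, and C8 is its inner carbon, one carbon removed from that oxygen. The second ring, joined through the central ether oxygen, carries a chlorine and two hydroxyl groups, and it is drawn the same on both sides.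

What is open? How close are C3 and C1 in the transition state? What does C3-C8 look like there? How large is the barrier, and what is the reaction energy?

The saddle point shows C3-C1 measuring 2.38 Å in the transition structure and a C3-C8 distance of 1.34 Å at the saddle point. The reactant has C3-C8 at 1.32 Å at the reactant end. The product has C3-C1 measuring 1.51 Å at the path's product end and a C3-C8 distance of 1.48 Å at the product end of the path.

One note on the numbers that come next: the zero is the path's first minimum, with gas-phase free energy (298 K and 1 atm, Grimme's treatment of low modes). Behind the geometries and energies stands a neural network potential named OrbMol v2. The calculation assigns this step a barrier that comes to 3.9 kcal/mol. For the whole step there is a -40.9 kcal/mol reaction energy from start to end of the path. The barrier rests on one initial conformer. The potential approximates ωB97M-V/def2-TZVPD.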